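Bonds to make and break in `COC(OC)/[C:3](=[C:8](\C)[CH-:6][N+:9]#[C:4]C)[CH3:2]>>COC(OC)[C:3](/[C:8](C)=[CH:6]\[N:9]=[CH:4]\C)=[CH2:2]`: H2-C4 forms and H2-C2 breaks. As drawn, from left to right, this step is a [1,6] shift of hydrogen from a methyl group, cis to the dipole on the far carbon of the vinyl group, to the nitrile carbon of a C-vinyl nitrile ylide, giving a 2-azatriene.

Reading the drawing: C2 is the methyl carbon on C3, and C3 also carries the carbon with two methoxy groups. C8 has a methyl group of its own, and so does C4. H2 has to leave C2 and end up on C4, at the other end of the chain. The drawn skeleton changes with it: C2-C3 rises to a double bond, C3-C8 drops to a single bond, C8-C6 rises to a double bond, and N9-C4 drops from a triple to a double bond. C6 carries the formal minus charge and N9 the formal plus; the product drawing has neither.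

Open questions for me. How long are the two bonds to H2 at the saddle point? Does one of them run ahead of the other? Does the charge on H2 change in transit, and what about the two carbons at its ends? How high is the barrier, and where does the step end?

Charges are IAO charges and bond orders are Wiberg bond orders in the IAO basis, at B3LYP-D3(BJ)/def2-SVP. Along the path the bonds change in one stage.

Start with geometry. The reactant has H2-C2 at 1.11 Å at the reactant end of the path. The optimised saddle point has 1.44 Å for H2-C4 and 1.29 Å for H2-C2 at the transition state, and the other end of the path has H2-C4 at 1.11 Å at the product end of the path. Next, the bond orders at the saddle point: H2-C4 with a bond order of 0.37 at the transition state and H2-C2 with a bond order of 0.55.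

How far has each come? H2-C4 has made 40% of its change in bond order, and H2-C2 has made 41% of its change in bond order. At the transition state, H2-C2 and H2-C4 are about equally far along. The saddle point is central.

Now the rest of the chain. The saddle point carries C2-C3 with a bond order of 1.24 at the transition state, C8-C6 with a bond order of 1.30 and C3-C8 with a bond order of 1.48. The drawing has N9-C6 single on both sides, and the calculation has N9-C6 with a bond order of 1.40.

On to the charges. H2 starts with 0.13 e on H2 at the reactant end of the path and then has 0.12 e on H2 at the transition state. C2 starts with -0.39 e on C2 at the reactant end of the path and then has -0.36 e on C2 at the transition state. For the receiving carbon, the calculation has -0.03 e on C4 at the reactant end of the path, then 0.04 e on C4 at the transition state.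

Energies come last. Unless the sentence names something else, read every energy as electronic energy at ωB97M-V/def2-TZVP on geometries from B3LYP-D3(BJ)/def2-SVP in the gas phase and every barrier as measured from the reactant at its lowest located minimum. How high is the climb? The calculation gives a 12.5 kcal/mol barrier at ωB97M-V/def2-TZVP//B3LYP-D3(BJ)/def2-SVP in the gas phase, in electronic energy, above the reactant at its lowest located minimum. And with a polar continuum around it? At B3LYP-D3(BJ)/def2-SVP, in electronic energy, the SMD (solvation model based on density) continuum model of acetonitrile in place of the gas phase raises the barrier, counted from the reactant at its lowest located minimum, by 2.4 kcal/mol. The step closes with a reaction energy of -28.8 kcal/mol at ωB97M-V/def2-TZVP//B3LYP-D3(BJ)/def2-SVP in the gas phase, in electronic energy, between the reactant and the product, each at its lowest located minimum.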